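`C=[C:7](C(N)=O)[C:4]#[N:3]`

A: Two bonds carry this step. C7-C4 breaks and C7-N3 forms. In the reactant `C=[C:7](C(N)=O)[C:4]#[N:3]` the cyano group hangs on C7 through its carbon C4; in the product `C=[C:7](C(N)=O)[N+:3]#[C-:4]` the same two atoms are turned round, and N3 is the atom joined to C7.

B: What else does C7 carry?

A: A terminal methylene group through a double bond, and the primary amide group. Both are drawn the same on the two sides. The C4-N3 triple bond is also drawn triple on both sides; in the product N3 bears a formal positive charge and C4 a formal negative one.

B: And the shape of the saddle point?

A: The reacting atoms C7, C4 and N3 form a ring of three atoms there. The saddle point and the minima on both sides of it were optimised at B3LYP-D3(BJ)/def2-SVP, and each other level is a single point on those structures.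

B: Then my questions are these. How high is the barrier? How does that number move when the level changes?

A: The convention comes ahead of any number: barriers are counted from the minimum at the reactant end of the path; unless something else is named they are given in electronic energy, in the gas phase, at B3LYP-D3(BJ)/def2-SVP.

B: Begin with the dispersion term.

A: The calculation gives this much: at B3LYP-D3(BJ)/def2-SVP, in electronic energy, the D3(BJ) dispersion term moves the barrier, counted from the minimum at the reactant end of the path, by 0.0 kcal/mol, which counts as about the same.

B: Next the change of both functional and basis set.

A: For the one level, in electronic energy in the gas phase, the change from B3LYP-D3(BJ)/def2-SVP to M06-2X/def2-TZVP//B3LYP-D3(BJ)/def2-SVP lowers the barrier, counted from the minimum at the reactant end of the path, by 4.1 kcal/mol.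

B: And for the other?

A: There, in electronic energy in the gas phase, the change from B3LYP-D3(BJ)/def2-SVP to ωB97M-V/def2-TZVP//B3LYP-D3(BJ)/def2-SVP lowers the barrier, counted from the minimum at the reactant end of the path, by 4.6 kcal/mol.

B: Now the barriers themselves, in that order of levels.

A: According to the calculation, keeping the structures of the saddle point and of the minima on both sides as B3LYP-D3(BJ)/def2-SVP gave them, the barrier in electronic energy above the minimum at the reactant end of the path in the gas phase is 60.5 kcal/mol at B3LYP-D3(BJ)/def2-SVP, 60.5 kcal/mol at B3LYP/def2-SVP, 56.4 kcal/mol at M06-2X/def2-TZVP and 55.9 kcal/mol at ωB97M-V/def2-TZVP.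

B: What about the energy of the product end of the path against the reactant end?

A: At the level of the geometries the calculation gives a 19.2 kcal/mol reaction energy in electronic energy between the minima at the two ends of the path at B3LYP-D3(BJ)/def2-SVP in the gas phase.

B: With the dispersion term taken out?

A: Then it gives a 19.4 kcal/mol reaction energy in electronic energy between the minima at the two ends of the path at B3LYP/def2-SVP//B3LYP-D3(BJ)/def2-SVP in the gas phase.

B: And the two remaining levels?

A: The one yields a 19.1 kcal/mol reaction energy in electronic energy between the minima at the two ends of the path at M06-2X/def2-TZVP//B3LYP-D3(BJ)/def2-SVP in the gas phase.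

B: The other?

A: It yields a 19.7 kcal/mol reaction energy in electronic energy between the minima at the two ends of the path at ωB97M-V/def2-TZVP//B3LYP-D3(BJ)/def2-SVP in the gas phase.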